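`C/[CH:5]=[CH:9]/[CH:4]=[C:7]=[N:8]N`

One bond has to be made: C5-N8 forms, and no bond of the chain is broken outright. The reactant `C/[CH:5]=[CH:9]/[CH:4]=[C:7]=[N:8]N` is an open chain. C5 bears a methyl group and is doubly bonded to C9; C9 is singly bonded to C4; C4 is doubly bonded to C7, and C7 is in turn doubly bonded to N8, which carries an amino group. The two ends to be joined, C5 and N8, are thus linked through C9, C4 and C7, so the new bond closes a ring. The product `C[CH:5]1[N+:8](N)=[C-:7][CH:4]=[CH:9]1` is drawn with a formal positive charge on N8 and a formal negative charge on C7, while the reactant is drawn with no formal charges at all. The drawn structures also show how the chain is reorganised. C9-C5 drops to a single bond. C4-C9 rises to a double bond. C4-C7 drops to a single bond. In the whole reaction `C/[CH:5]=[CH:9]/[CH:4]=[C:7]=[N:8]N>>C[CH:5]1[N+:8](N)=[C-:7][CH:4]=[CH:9]1` the methyl group on C5 and the amino group on N8 stay where they are. At the saddle point the reacting atoms form a ring of five atoms, namely C5, C9, C4, C7 and N8.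

The structures leave two questions open. How high is the barrier to this ring closure, and what does the charge-separated product cost against the open chain? A convention for the energies is needed at this point: what follows is electronic energy at B3LYP-D3(BJ)/def2-SVP in the gas phase wherever nothing else is named, with each barrier counted from the minimum at the reactant end of the path. The geometry's own level comes before the others, and the optimised structures yield a barrier in electronic energy above the minimum at the reactant end of the path at B3LYP-D3(BJ)/def2-SVP in the gas phase that comes to 34.4 kcal/mol. For the second question the same structures give a reaction energy in electronic energy between the minima at the two ends of the path at B3LYP-D3(BJ)/def2-SVP in the gas phase that comes to 11.0 kcal/mol.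

How do these two numbers differ when other levels are applied as single points to the same optimised saddle point and minima? The list starts with the level whose name lacks only the dispersion term, for which the computation returns a barrier in electronic energy above the minimum at the reactant end of the path at B3LYP/def2-SVP//B3LYP-D3(BJ)/def2-SVP in the gas phase that comes to 36.4 kcal/mol. Against the geometry's own level, in electronic energy in the gas phase, the change from B3LYP-D3(BJ)/def2-SVP to B3LYP/def2-SVP//B3LYP-D3(BJ)/def2-SVP raises the barrier, counted from the minimum at the reactant end of the path, by 2.0 kcal/mol. The ring closure itself is assigned a reaction energy in electronic energy between the minima at the two ends of the path at B3LYP/def2-SVP//B3LYP-D3(BJ)/def2-SVP in the gas phase that comes to 13.3 kcal/mol.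

Next come the two levels with the other basis set. One of them finds a barrier in electronic energy above the minimum at the reactant end of the path at M06-2X/def2-TZVP//B3LYP-D3(BJ)/def2-SVP in the gas phase that comes to 38.9 kcal/mol. Set against the starting value, in electronic energy in the gas phase, the change from B3LYP-D3(BJ)/def2-SVP to M06-2X/def2-TZVP//B3LYP-D3(BJ)/def2-SVP raises the barrier, counted from the minimum at the reactant end of the path, by 4.4 kcal/mol. Between the two minima it places a reaction energy in electronic energy between the minima at the two ends of the path at M06-2X/def2-TZVP//B3LYP-D3(BJ)/def2-SVP in the gas phase that comes to 8.7 kcal/mol.

The remaining level assigns to the saddle point a barrier in electronic energy above the minimum at the reactant end of the path at ωB97M-V/def2-TZVP//B3LYP-D3(BJ)/def2-SVP in the gas phase that comes to 36.1 kcal/mol. Here, in electronic energy in the gas phase, the change from B3LYP-D3(BJ)/def2-SVP to ωB97M-V/def2-TZVP//B3LYP-D3(BJ)/def2-SVP raises the barrier, counted from the minimum at the reactant end of the path, by 1.7 kcal/mol. The cyclic product is connected to the open chain by a reaction energy in electronic energy between the minima at the two ends of the path at ωB97M-V/def2-TZVP//B3LYP-D3(BJ)/def2-SVP in the gas phase that comes to 5.0 kcal/mol.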